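The forecaster began from the drawing alone. It could see which atoms carry which groups and which bonds have to form, and it could see no energy, no length and no orbital of the calculation. On the page the reaction is `CC[C:3]#[N+:2][CH2-:7].C/[CH:6]=[CH:4]/C(F)(F)F>>CC[C:3]1=[N:2][CH2:7][C@H:6](C)[C@H:4]1C(F)(F)F`. The step drawn here, read from left to right, is a 1,3-dipolar cycloaddition of a nitrile ylide to an alkene. Partner A is `[CH2-:7][N+:2]#[C:3]CC`, which bears N2, C3 and C7, and partner B is `C/[CH:6]=[CH:4]/C(F)(F)F`, which bears C4 and C6.

Partner A has three reacting atoms in a row, C3, N2 and C7, with the ethyl group on C3, a formal positive charge on N2 and a formal negative charge on C7. Partner B has a double bond between C4 and C6, with the trifluoromethyl group on C4 and a methyl group on C6. In the product C3-C4 and C7-C6 are new bonds, C4-C6 drops to a single bond, and N2-C3 drops from a triple to a double bond. The ring that closes has five atoms: N2, C3, C4, C6 and C7.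

The forecaster pictured the ylide as a bent dipole with its negative charge concentrated on C7. It reasoned that partner A would react through its highest occupied orbital. The forecaster argued that the trifluoromethyl group would pull density out of the double bond of partner B. It inferred that the lowest unoccupied orbital of partner B would have its larger lobe on C6. On that reading C7 should lead the attack at C6. C3 was thought to be less nucleophilic (probably a mistake, since in a bent nitrile ylide this carbon is usually the more nucleophilic end) and shielded by the ethyl group, so on that view it should lag in bonding to C4. The forecaster expected the two forming bonds to differ clearly in length at the transition state, with C7-C6 the shorter of the two and C3-C4 the longer. It reasoned that a polarized dipole and an activated alkene would leave a small orbital gap. From that gap the forecaster inferred a barrier of its own above the complex of the two partners. The forecaster assumed a strongly exothermic ring closure, and it reasoned that the transition state should therefore lie early with long forming bonds.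

The calculation starts from a saddle point, a structure with a single imaginary frequency of 260i cm-1. The path has a single stage. The next question is how long the two forming bonds are at that point. For the bond from the ethyl-bearing carbon to the carbon with the trifluoromethyl group, the optimised structure has C3-C4 at 2.47 Å at the transition state. The forecast of 2.60 Å for C3-C4 turned out 0.13 Å too long, which counts as a hit. At the methylene end, the same structure has C7-C6 at 2.51 Å. The forecast of 2.20 Å for C7-C6 turned out 0.31 Å too short. Set side by side, C3-C4 at the transition state, 2.47 Å, is shorter than C7-C6, 2.51 Å. For scale, the new ring has C3-C4 at 1.53 Å at the product end of the path and C7-C6 at 1.55 Å.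

Next come the frontier orbitals of the separate molecules. Partner A has the HOMO of partner A at -5.3 eV at B3LYP-D3(BJ)/def2-SVP and the LUMO of partner A at -0.1 eV at B3LYP-D3(BJ)/def2-SVP. Partner B has the HOMO of partner B at -7.8 eV at B3LYP-D3(BJ)/def2-SVP and the LUMO of partner B at -0.5 eV at B3LYP-D3(BJ)/def2-SVP. Across the pair, the gap from the HOMO of partner B to the LUMO of partner A at B3LYP-D3(BJ)/def2-SVP, 7.7 eV, is larger than the gap from the HOMO of partner A to the LUMO of partner B at B3LYP-D3(BJ)/def2-SVP, 4.7 eV.

The energies need a convention before anything else. For all of them, what follows is electronic energy at PBE0-D3(BJ)/def2-TZVP on geometries from B3LYP-D3(BJ)/def2-SVP in the gas phase, with each barrier counted from the complex of the two partners, wherever nothing else is named. Bending each molecule into its shape at the saddle point has a price: the electronic distortion energy of partner B at B3LYP-D3(BJ)/def2-SVP in the gas phase, 5.8 kcal/mol, is smaller than that of partner A, 9.4 kcal/mol. Set against that price is an electronic interaction energy of -15.8 kcal/mol between the two distorted partners at the transition state at B3LYP-D3(BJ)/def2-SVP in the gas phase. For the step from end to end, the computed figure is a -73.8 kcal/mol reaction energy at PBE0-D3(BJ)/def2-TZVP//B3LYP-D3(BJ)/def2-SVP in the gas phase, in electronic energy, between the minima at the two ends of the path. The climb itself comes out as a 5.2 kcal/mol barrier at PBE0-D3(BJ)/def2-TZVP//B3LYP-D3(BJ)/def2-SVP in the gas phase, in electronic energy, above the complex of the two partners. The blind forecast of 9.0 kcal/mol for the barrier in electronic energy above the complex of the two partners at PBE0-D3(BJ)/def2-TZVP//B3LYP-D3(BJ)/def2-SVP in the gas phase turned out 3.8 kcal/mol too high.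

For the look of the transition state, bond orders are Wiberg bond orders in the IAO basis, at B3LYP-D3(BJ)/def2-SVP. The two new bonds appear in the optimised structure as C3-C4 with a bond order of 0.19 at the transition state and C7-C6 with a bond order of 0.23. Among the bonds already present, the same structure shows C4-C6 with a bond order of 1.65 and C7-N2 with a bond order of 1.44. Measured against the whole path, C3-C4 stands at 19% of its change in bond order, and C7-C6 stands at 23% of its change in bond order. C7-C6 and C3-C4 are about equally far along at the transition state. The motion across the saddle point has its own division: C3-C4 makes up 25% of the stretching of the two forming bonds in the imaginary mode, and C7-C6 makes up 75% of the stretching of the two forming bonds in the imaginary mode. On average the two forming bonds stand at 21% of their change in bond order at the transition state. The blind forecast that the transition state would be early holds: this is an early transition state.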